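`C/[CH:2]=[CH:4]/[CH2:5][O:7]/[CH:1]=[CH:9]/c1ccccn1`

Notes to self on what "the barrier" means for this rearrangement. The ring where everything happens runs C1, O7, C5, C4, C2, C9: six reacting atoms, and the saddle point has them in a chair. The starting material is `C/[CH:2]=[CH:4]/[CH2:5][O:7]/[CH:1]=[CH:9]/c1ccccn1`, an ether in which O7 links the methylene C5 to the vinylic carbon C1. C9 bears the pyridyl ring and C2 bears the methyl group. Reading across to `C[C@@H:2]([CH:4]=[CH2:5])[C@@H:9](c1ccccn1)[CH:1]=[O:7]`: C9-C2 forms, O7-C5 breaks. C1-O7 rises to a double bond and gives the aldehyde; C5-C4 rises to a double bond and gives the terminal vinyl group. C9-C1 drops to a single bond, and C4-C2 drops to a single bond. One step, one saddle point.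

How high is it, and how many numbers can be quoted for that same point? What does each thermal correction do to it? What does a change of method on fixed geometries do?

Convention before anything else: what follows is electronic energy at ωB97M-V/def2-TZVP on geometries from B3LYP-D3(BJ)/def2-SVP in the gas phase wherever nothing else is named, with each barrier counted from the reactant at its lowest located minimum. In that convention the calculation gives a barrier in electronic energy above the reactant at its lowest located minimum at ωB97M-V/def2-TZVP//B3LYP-D3(BJ)/def2-SVP in the gas phase that comes to 31.2 kcal/mol.

Now the kinds of energy, one at a time. Zero-point energy is the vibrational energy a molecule keeps even in its lowest vibrational state, and it differs between a minimum and a saddle point. Including it, the same saddle point has a barrier in electronic energy with zero-point energy above the reactant at its lowest located minimum at ωB97M-V/def2-TZVP//B3LYP-D3(BJ)/def2-SVP in the gas phase that comes to 29.6 kcal/mol. Next comes a barrier in enthalpy above the reactant at its lowest located minimum at ωB97M-V/def2-TZVP//B3LYP-D3(BJ)/def2-SVP in the gas phase that comes to 29.2 kcal/mol. For the corrections themselves, going from electronic energy to electronic energy with zero-point energy at B3LYP-D3(BJ)/def2-SVP in the gas phase lowers the barrier, counted from the reactant at its lowest located minimum, by 1.6 kcal/mol, and going from electronic energy to enthalpy at B3LYP-D3(BJ)/def2-SVP in the gas phase lowers the barrier, counted from the reactant at its lowest located minimum, by 2.0 kcal/mol. Free energy next: going from electronic energy to free energy (harmonic, 1 atm) at B3LYP-D3(BJ)/def2-SVP in the gas phase moves the barrier, counted from the reactant at its lowest located minimum, by 0.5 kcal/mol, which counts as about the same. With the other treatment of the low modes, going from electronic energy to free energy (low modes after Grimme, 1 atm) at B3LYP-D3(BJ)/def2-SVP in the gas phase moves the barrier, counted from the reactant at its lowest located minimum, by 0.9 kcal/mol, which counts as about the same. In absolute terms that treatment yields a barrier in free energy (low modes after Grimme, 1 atm) above the reactant at its lowest located minimum at ωB97M-V/def2-TZVP//B3LYP-D3(BJ)/def2-SVP in the gas phase that comes to 30.4 kcal/mol.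

Then the methods, geometries untouched: on the geometries optimised at B3LYP-D3(BJ)/def2-SVP, the saddle point's and those of the minima on both sides, the barrier in electronic energy above the reactant at its lowest located minimum in the gas phase comes to 26.0 kcal/mol at B3LYP-D3(BJ)/def2-SVP, 29.5 kcal/mol at B3LYP/6-31G(d), 31.1 kcal/mol at M06-2X/6-311+G(d,p), 32.8 kcal/mol at M06-2X/6-31G(d) and 31.2 kcal/mol at ωB97M-V/def2-TZVP. As differences, set against B3LYP-D3(BJ)/def2-SVP, B3LYP/6-31G(d)//B3LYP-D3(BJ)/def2-SVP raises the barrier, counted from the reactant at its lowest located minimum, by 3.5 kcal/mol, both in electronic energy in the gas phase. Likewise, set against B3LYP-D3(BJ)/def2-SVP, M06-2X/6-311+G(d,p)//B3LYP-D3(BJ)/def2-SVP raises the barrier, counted from the reactant at its lowest located minimum, by 5.2 kcal/mol, both in electronic energy in the gas phase. Finally, set against B3LYP-D3(BJ)/def2-SVP, M06-2X/6-31G(d)//B3LYP-D3(BJ)/def2-SVP raises the barrier, counted from the reactant at its lowest located minimum, by 6.8 kcal/mol, both in electronic energy in the gas phase.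

The standard state remains, and the number I will probably quote is a barrier in free energy (harmonic, 1 M) above the reactant at its lowest located minimum at ωB97M-V/def2-TZVP//B3LYP-D3(BJ)/def2-SVP in the gas phase that comes to 30.7 kcal/mol.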